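`[CH2:8]=[S+:4][O-:3].C/[CH:7]=[CH:5]\c1cc(F)cc(F)c1`

Two hydrogens on C8, one hydrogen and a methyl group on C7, and one hydrogen and a difluorophenyl group on C5 are what the reacting carbons carry in `[CH2:8]=[S+:4][O-:3].C/[CH:7]=[CH:5]\c1cc(F)cc(F)c1>>C[C@@H:7]1[O:3][S:4][CH2:8][C@@H:5]1c1cc(F)cc(F)c1`. As drawn, from left to right, this step is a 1,3-dipolar cycloaddition of a sulfine (a thiocarbonyl oxide) to an alkene.

The sulfine is a chain of three atoms: C8, a methylene end, is double-bonded to S4, and S4 is singly bonded to O3. S4 bears a formal positive charge and O3 a formal negative charge, and the molecule has no other heavy atoms. The alkene has its double bond between C7 and C5, and the methyl group and the aryl ring stand cis across that bond as drawn. The ring is attached to C5 through its ipso carbon. Its two fluorine atoms stand meta to that carbon, on either side of a para position that carries a hydrogen, and neither fluorine sits on a reacting atom. The ends of the sulfine chain are C8 and O3, and the ends of the alkene are C5 and C7. Two bonds form: C8-C5 joins the carbon end of the sulfine to the aryl-bearing carbon, and O3-C7 joins its oxygen end to the methyl-bearing carbon. C8-S4 drops to a single bond, and C5-C7 drops to a single bond. The saddle point of this step is endo, and the reacting atoms there form a ring of five atoms. New in the product is a neutral five-membered ring containing sulfur and oxygen: C5 now bears the aryl group and C8, C7 bears the methyl group and O3, both carbons are drawn as stereocentres, and S4 and O3 carry no formal charge.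

Electronic energies in the gas phase, barriers from the separated molecules; both levels on geometries from B3LYP-D3(BJ)/def2-SVP. -9.3 kcal/mol: by so much this step's barrier moves from B3LYP/def2-SVP, 17.7 kcal/mol, to B3LYP-D3(BJ)/def2-SVP, 8.4 kcal/mol. Over 423 steps of the class, computed alike, that change has a median of -10.3 kcal/mol; its middle eight tenths run from -12.4 kcal/mol to -8.1 kcal/mol: this step lies inside that span. Add the class's median to a barrier at B3LYP/def2-SVP: in eight of ten or more of these steps the sum lay within 2.2 kcal/mol of the barrier at B3LYP-D3(BJ)/def2-SVP; on a next step of the class allow for as much. On this step itself 17.7 kcal/mol with the median added gives 7.4 kcal/mol, 1.0 kcal/mol from the 8.4 kcal/mol at B3LYP-D3(BJ)/def2-SVP: within that allowance. A basis as small as def2-SVP describes oxidised sulfur poorly. With the geometries unchanged, a better level, ωB97M-V/def2-TZVP, gives this step a barrier of 19.3 kcal/mol.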